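`COC(=O)Cc1ccc[n:3]c1.[CH2:9]1[O:4][O:6]1`

Read the drawing before anything else. N3 is the ring nitrogen of a pyridine, and both ring carbons bonded to it carry hydrogen. One of the two ring carbons next but one to N3 carries a methylene, and that methylene bears the methyl ester group. The partner is a three-membered ring of O4, O6 and C9, and C9 carries two hydrogens. The step as drawn: `COC(=O)Cc1ccc[n:3]c1.[CH2:9]1[O:4][O:6]1>>COC(=O)Cc1ccc[n+:3]([O-:4])c1.[CH2:9]=[O:6]`. The step drawn here, read from left to right, is an oxidation of a pyridine at nitrogen to its N-oxide by a dioxirane.

Across the arrow N3-O4 forms, while O4-O6 and O4-C9 break. O4 leaves the ring and ends on N3 with a formal negative charge, and N3 ends with a formal positive charge. O6-C9 rises to a double bond.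

From the structures alone, the forecaster reasoned that N3 would attack O4 along the axis of the weak O4-O6 bond. It expected O4-O6 to change first and O4-C9 to give way only on the descent. The forecaster pictured two stages through one transition state, with oxygen-oxygen cleavage coupled to N3-O4 formation and then the carbon-oxygen release. The forecaster reasoned that the new carbonyl would make the step strongly downhill, and that the transition state should come ahead of the midpoint. It thought that O4-O6 would need appreciable stretching for charge to flow, and that this would put the transition state in the middle of the path. The forecaster judged N3 an ordinary nucleophile because the ester group would act only through a saturated link. The barrier should be that of a plain pyridine attacking the parent dioxirane.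

Now to the calculation. Unless the sentence names something else, read every energy as electronic energy at B3LYP-D3(BJ)/def2-SVP in the gas phase and every barrier as measured from the complex of the two partners. Bond orders are Wiberg bond orders in the IAO basis and charges are IAO charges.

Take the three bonds at O4: 1% of the way along the stretch of the path in which the bonds change, the electronic energy at B3LYP-D3(BJ)/def2-SVP in the gas phase lies 7.9 kcal/mol above the complex of the two partners; N3-O4 measures 2.23 Å (bond order 0.09), O4-O6 measures 1.55 Å (0.88), O4-C9 measures 1.37 Å (0.97).

Where does the transition state lie? The transition state is reached at 45% of the stretch of the path in which the bonds change. The blind forecast that the transition state would be central does not hold: at the transition state the three forming and breaking bonds stand, on average, at 37% of their change in bond order; under 40% counts as early and over 60% as late, so it is early; the per cent of the stretch measures something else, the place on the way.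

How high is it? The calculation gives a barrier of 24.8 kcal/mol at ωB97M-V/def2-TZVP//B3LYP-D3(BJ)/def2-SVP in the gas phase, in electronic energy, above the complex of the two partners. Next to it stands a barrier of 16.1 kcal/mol at B3LYP-D3(BJ)/def2-SVP in the gas phase, in electronic energy, above the complex of the two partners. The blind forecast of 15.0 kcal/mol for the barrier in electronic energy above the complex of the two partners at B3LYP-D3(BJ)/def2-SVP in the gas phase turned out 1.1 kcal/mol too low, which counts as a hit.

Do the bonds change together or one after the other? The blind forecast that the path would run in two stages does not hold: along the path the bonds change in one stage. On the sequence at O4, the forecast that O4-O6 would change before O4-C9 along the path holds: along the path O4-C9 lags behind O4-O6. Bond by bond, O4-O6 has made half of its change by 41% of the stretch of the path in which the bonds change; N3-O4 has made half of its change by 52% of that stretch; O4-C9 has made half of its change by 69% of that stretch.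

Back to the same three bonds: 96% of the way along the stretch of the path in which the bonds change, the electronic energy at B3LYP-D3(BJ)/def2-SVP in the gas phase lies 21.8 kcal/mol below the complex of the two partners; N3-O4 measures 1.28 Å (bond order 1.22), O4-O6 measures 2.45 Å (0.06), O4-C9 measures 1.96 Å (0.21). The point at 96% of that stretch is not the path's end: its energy stands 14.8 kcal/mol above the minimum at the product end of the path. The step comes to a reaction energy of -36.6 kcal/mol at B3LYP-D3(BJ)/def2-SVP in the gas phase, in electronic energy, between the minima at the two ends of the path.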